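How far does the barrier of this step differ from one level of theory to the next?

Start with the drawing: `C/[CH:3]=[N+:8](/C)[O-:6].C/[CH:5]=[CH:7]\C1OCCO1>>C[C@@H:3]1[N:8](C)[O:6][C@H:7](C2OCCO2)[C@@H:5]1C`. On the left, C3 carries a methyl group and a hydrogen and is double-bonded to N8. N8 carries a second methyl group, a formal positive charge and O6, which bears the formal negative charge. In the alkene, C5 carries a methyl group, and C7 carries a five-membered ring with two oxygens, joined through the carbon that stands between those oxygens. Two bonds form: C3-C5 and O6-C7. C3-N8 drops to a single bond, and so does C5-C7.

As drawn, from left to right, this step is a 1,3-dipolar cycloaddition of a nitrone to an alkene.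

At the saddle point the reacting atoms form a ring of five atoms, and its shape is exo. The saddle point and the minima on both sides were optimised at B3LYP-D3(BJ)/def2-SVP, in gas phase, and each of the other levels is a single point on those geometries. What does each of those levels do to the barrier? How high is the barrier at each of them? And what becomes of the reaction energy?

Energies are given in electronic energy at B3LYP-D3(BJ)/def2-SVP in the gas phase and a barrier is counted from the separated molecules, unless something else is named.

Keep the dispersion term and change only the basis set. Set against B3LYP-D3(BJ)/def2-SVP, B3LYP-D3(BJ)/6-31G(d)//B3LYP-D3(BJ)/def2-SVP moves the barrier, counted from the separated molecules, by 0.9 kcal/mol: the two values count as about the same; both barriers are in electronic energy in the gas phase. Another basis set with the dispersion term kept brings a shift of its own. Set against B3LYP-D3(BJ)/def2-SVP, B3LYP-D3(BJ)/def2-TZVP//B3LYP-D3(BJ)/def2-SVP raises the barrier, counted from the separated molecules, by 8.4 kcal/mol; both barriers are in electronic energy in the gas phase. Now remove the dispersion term and change the basis set as well. Set against B3LYP-D3(BJ)/def2-SVP, B3LYP/6-31G(d)//B3LYP-D3(BJ)/def2-SVP raises the barrier, counted from the separated molecules, by 12.8 kcal/mol; both barriers are in electronic energy in the gas phase. With the basis set of the geometry's level held and the dispersion term alone removed, one shift remains. At B3LYP-D3(BJ)/def2-SVP, in electronic energy, the D3(BJ) dispersion term lowers the barrier, counted from the separated molecules, by 11.8 kcal/mol.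

Now the barriers themselves, in the same order, starting from the level of the geometry. The calculation gives a 7.1 kcal/mol barrier above the separated molecules, in electronic energy at B3LYP-D3(BJ)/def2-SVP in the gas phase. Beside it stands an 8.0 kcal/mol barrier above the separated molecules, in electronic energy at B3LYP-D3(BJ)/6-31G(d)//B3LYP-D3(BJ)/def2-SVP in the gas phase. The next basis set brings a 15.5 kcal/mol barrier above the separated molecules, in electronic energy at B3LYP-D3(BJ)/def2-TZVP//B3LYP-D3(BJ)/def2-SVP in the gas phase. With the dispersion term taken away, the saddle point shows a 19.9 kcal/mol barrier above the separated molecules, in electronic energy at B3LYP/6-31G(d)//B3LYP-D3(BJ)/def2-SVP in the gas phase. The remaining level has an 18.9 kcal/mol barrier above the separated molecules, in electronic energy at B3LYP/def2-SVP//B3LYP-D3(BJ)/def2-SVP in the gas phase.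

And the two ends of the step: how far apart do they lie at these five levels? The step as a whole carries a reaction energy that comes to -31.3 kcal/mol between the separate, relaxed molecules of the two sides, in electronic energy at B3LYP-D3(BJ)/def2-SVP in the gas phase. Next to it stands a reaction energy that comes to -31.8 kcal/mol between the separate, relaxed molecules of the two sides, in electronic energy at B3LYP-D3(BJ)/6-31G(d)//B3LYP-D3(BJ)/def2-SVP in the gas phase. The third value is a reaction energy that comes to -20.9 kcal/mol between the separate, relaxed molecules of the two sides, in electronic energy at B3LYP-D3(BJ)/def2-TZVP//B3LYP-D3(BJ)/def2-SVP in the gas phase. With the dispersion term taken away, the step carries a reaction energy that comes to -21.5 kcal/mol between the separate, relaxed molecules of the two sides, in electronic energy at B3LYP/6-31G(d)//B3LYP-D3(BJ)/def2-SVP in the gas phase. The last of the five is a reaction energy that comes to -20.9 kcal/mol between the separate, relaxed molecules of the two sides, in electronic energy at B3LYP/def2-SVP//B3LYP-D3(BJ)/def2-SVP in the gas phase. Outside that comparison, ωB97M-V/def2-TZVP, which benchmarks usually find more accurate, gives this step a barrier of 14.8 kcal/mol and a reaction energy of -33.1 kcal/mol on the same geometries.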